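`C/[CH:7]=[CH:4]/[CH:1]=[CH2:9].CCC[CH:6]=[O:2]`

When the group on C7 is a 2-furyl ring in place of a methyl group, what changes at the transition state, and does any of it go with the barrier?

The methyl member is drawn as `C/[CH:7]=[CH:4]/[CH:1]=[CH2:9].CCC[CH:6]=[O:2]>>CCC[C@H:6]1[CH2:9][CH:1]=[CH:4][C@@H:7](C)[O:2]1`, the 2-furyl member as `c1coc(/[CH:7]=[CH:4]/[CH:1]=[CH2:9])c1.CCC[CH:6]=[O:2]>>CCC[C@H:6]1[CH2:9][CH:1]=[CH:4][C@@H:7](c2ccco2)[O:2]1`. The two differ in the group on C7 and in nothing else. In each drawing C9-C6 forms and C7-O2 forms, so a six-membered ring closes, and C1-C4 rises to a double bond, while C1-C9, C4-C7 and C6-O2 drop to single bonds. C7 gains a bond, and the changed group stands directly on it. Three things have to be known: how high each barrier is, how each new bond stands at the transition state, and where the step ends.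

Energies need a convention: unless the sentence names something else, read every energy as electronic energy at ωB97M-V/def2-TZVP on geometries from B3LYP-D3(BJ)/def2-SVP in the gas phase and every barrier as measured from the separated molecules. How high, then, is each barrier? In the calculation, going from the 2-furyl member to the methyl member lowers the barrier in electronic energy above the separated molecules at ωB97M-V/def2-TZVP//B3LYP-D3(BJ)/def2-SVP in the gas phase by 1.9 kcal/mol, from 25.7 kcal/mol to 23.8 kcal/mol.

That is one number for each member, and the bonds have to be looked at one at a time. Talk of how far a bond has come needs a yardstick as well: by bond order is meant the Wiberg bond order in the IAO basis, at B3LYP-D3(BJ)/def2-SVP.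

The changed group stands on C7. The bond to ask about next is C7-O2. How long is it at each transition state? In the optimised structures, C7-O2 at the transition state of the 2-furyl member, 2.20 Å, is longer than that bond at the transition state of the methyl member, 2.07 Å. Now C9-C6, at the methylene end of the diene: how long is that bond? C9-C6 at the transition state of the methyl member, 2.01 Å, is longer than that bond at the transition state of the 2-furyl member, 1.90 Å.

Lengths alone leave a question open: which of the two new bonds has come further within each member? At the transition state of the methyl member, C9-C6 is further along than C7-O2, and at the transition state of the 2-furyl member, C7-O2 is less advanced than C9-C6. How far have the two come on average? By the computed bond orders, the mean share of their change in bond order that the two forming bonds have made at the transition state of the 2-furyl member, 42%, and that at the transition state of the methyl member, 42%, are about the same. How evenly do they change? Here the calculation finds that the synchronicity at the transition state of the 2-furyl member, 0.66, is smaller than that at the transition state of the methyl member, 0.82. Where on the path does the saddle point stand? Computed for the pair, the transition state is central in both members.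

Where does the step end? For the products, the reaction energy in electronic energy between the separate, relaxed molecules of the two sides at ωB97M-V/def2-TZVP//B3LYP-D3(BJ)/def2-SVP in the gas phase for the methyl member, -28.0 kcal/mol, is lower than that for the 2-furyl member, -22.3 kcal/mol.

One question remains from the start: does the C9-C6 distance at the transition state go with the barrier in this pair?

In this pair the lower barrier in electronic energy above the separated molecules at ωB97M-V/def2-TZVP//B3LYP-D3(BJ)/def2-SVP in the gas phase goes with the longer C9-C6 distance at the transition state.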